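At the reactant end of the path, before any bond has started to change, there are two separate molecules. The step runs `CC[N+:2](=[CH2:9])[O-:3].N#CC[N:8]=[CH2:7]>>CC[N:2]1[CH2:9][N:8](CC#N)[CH2:7][O:3]1`. As drawn, from left to right, this step is a 1,3-dipolar cycloaddition of a nitrone to an imine.

The nitrone, `CC[N+:2](=[CH2:9])[O-:3]`, contains a chain of three atoms: C9, N2 and O3. C9 is a methylene end with two hydrogens, joined to N2 by a double bond. N2 carries the formal positive charge and an ethyl group. O3 is bonded to N2 alone and carries the formal negative charge. The imine, `N#CC[N:8]=[CH2:7]`, has its reacting atoms in C7 and N8, joined by a double bond. C7 is again a methylene end with two hydrogens and no further substituent. N8 bears a cyanomethyl group, so a methylene carbon stands between N8 and the cyano group.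

Two bonds form, each joining an end of one molecule to an end of the other. C9-N8 forms between the methylene end of the nitrone and the nitrogen of the imine. O3-C7 forms between the oxygen of the nitrone and the methylene end of the imine. C9-N2 drops to a single bond, and N8-C7 drops to a single bond. N2-O3 is drawn as a single bond on both sides of the arrow.

The product, `CC[N:2]1[CH2:9][N:8](CC#N)[CH2:7][O:3]1`, is one neutral molecule with a five-membered ring that runs from N2 through C9, N8, C7 and O3 back to N2. C9 now stands between the two ring nitrogens, and C7 stands between N8 and O3. N2 ends with three single bonds, to C9, O3 and the ethyl group. N8 ends with three single bonds, to C9, C7 and the methylene carbon of the cyanomethyl group. The triple bond of the cyano group and the ethyl group are drawn alike on both sides of the arrow. At the saddle point the reacting atoms form a ring of five atoms, and the transition state is exo.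

Counted from the complex of the two partners, the energies are electronic, at B3LYP-D3(BJ)/def2-SVP in the gas phase; how far a bond has come is measured by the share made of its change in Wiberg bond order from end to end of the path. The barrier comes to 17.1 kcal/mol, the reaction energy to -13.7 kcal/mol. The saddle point has C9-N8 at 2.08 Å (bond order 0.40) and O3-C7 at 1.91 Å (bond order 0.48). On the mean the two forming bonds have come 44% of their way at the saddle point; the 39 steps of its class computed alike show a median of 44%, eight of ten between 39% and 47%: this step lies inside that span. Up to a reaction energy of -12.6 kcal/mol, their median, these steps make up the more downhill half, with saddle points at a median of 43%; the other half at 46%: in this class the bonds have come less far at the saddle points of the more downhill steps; this step is of the more downhill half. Beside two other classes computed alike, from the most downhill on, each with its median reaction energy and the median of how far the bonds have come at its saddle points: 120 steps of the kind a 1,3-dipolar cycloaddition of a nitrile oxide to an alkyne: -76.2 kcal/mol, 18%; this step's own class, 39 steps: -12.6 kcal/mol, 44%; 329 steps of the kind a four-electron ring opening of a 1-azetine: -6.0 kcal/mol, 47%. Within 5 points of the median of this step's class: there lie eight of ten or more of its steps, and so much a next step of the class has to allow for; less far the more downhill that next step is.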